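`CCOc1ccc(-[c:8]2[n:7][n:9][n:1](C)[n:5]2)o1`

Reactant first: a five-membered ring of four nitrogens and one carbon, with two substituents on it. The carbon, C8, carries a furan ring, which in turn bears an ethoxy group. N1 carries a methyl group. N5 stands between these two atoms, bonded to both C8 and N1, and the other side of the ring is N7 on C8 and N9 on N1.

The step as drawn: `CCOc1ccc(-[c:8]2[n:7][n:9][n:1](C)[n:5]2)o1>>CCOc1ccc([C:8]#[N+:5][N-:1]C)o1.[N:7]#[N:9]`.

Reading across the arrow, two bonds break, C8-N7 and N1-N9. What leaves is the pair N7 and N9, joined by a triple bond on the right-hand side. What stays behind is a chain: the furan ring on C8, a triple bond C8-N5, a plus charge on N5, a minus charge on N1, and the methyl group still on N1. The step drawn here, read from left to right, is a loss of dinitrogen from a 2,5-disubstituted tetrazole to a nitrile imine.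

How high is the saddle point on the way there? And what do I actually mean when I write "the barrier": is it one number for this saddle point, or does it change with the level of theory and with the medium around the molecule? If it changes, in which direction, and by how much each time?

Convention for these notes: the level is ωB97M-V/def2-TZVP//B3LYP-D3(BJ)/def2-SVP in the gas phase and the energies are given in electronic energy, unless something else is named; a barrier is counted from the reactant at its lowest located minimum. On that footing the step has a barrier of 49.9 kcal/mol in electronic energy above the reactant at its lowest located minimum at ωB97M-V/def2-TZVP//B3LYP-D3(BJ)/def2-SVP in the gas phase.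

Now the level of theory, geometries untouched. Keeping the structures of the saddle point and of the minima on both sides as B3LYP-D3(BJ)/def2-SVP gave them, the barrier in electronic energy above the reactant at its lowest located minimum in the gas phase is 42.6 kcal/mol at B3LYP-D3(BJ)/def2-SVP, 40.6 kcal/mol at B3LYP-D3(BJ)/6-31G(d), 39.0 kcal/mol at B3LYP-D3(BJ)/def2-TZVP, 50.3 kcal/mol at ωB97X-D/def2-TZVP and 49.9 kcal/mol at ωB97M-V/def2-TZVP. Each shift against the level that produced the geometries is worth writing out on its own line of thought. Going from B3LYP-D3(BJ)/def2-SVP to B3LYP-D3(BJ)/6-31G(d)//B3LYP-D3(BJ)/def2-SVP, in electronic energy in the gas phase, lowers the barrier, counted from the reactant at its lowest located minimum, by 2.0 kcal/mol. Next, going from B3LYP-D3(BJ)/def2-SVP to B3LYP-D3(BJ)/def2-TZVP//B3LYP-D3(BJ)/def2-SVP, in electronic energy in the gas phase, lowers the barrier, counted from the reactant at its lowest located minimum, by 3.6 kcal/mol. And going from B3LYP-D3(BJ)/def2-SVP to ωB97X-D/def2-TZVP//B3LYP-D3(BJ)/def2-SVP, in electronic energy in the gas phase, raises the barrier, counted from the reactant at its lowest located minimum, by 7.7 kcal/mol.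

Last, the solvent shifts, one solvent at a time. Going from the gas phase to a conductor-like polarizable continuum model of acetonitrile at B3LYP-D3(BJ)/def2-SVP, in electronic energy, raises the barrier, counted from the reactant at its lowest located minimum, by 3.2 kcal/mol. With the second model for that solvent, going from the gas phase to the SMD (solvation model based on density) continuum model of acetonitrile at B3LYP-D3(BJ)/def2-SVP, in electronic energy, raises the barrier, counted from the reactant at its lowest located minimum, by 4.1 kcal/mol. Turning to the other solvent, going from the gas phase to a conductor-like polarizable continuum model of toluene at B3LYP-D3(BJ)/def2-SVP, in electronic energy, raises the barrier, counted from the reactant at its lowest located minimum, by 1.8 kcal/mol. Again with the second model, going from the gas phase to the SMD (solvation model based on density) continuum model of toluene at B3LYP-D3(BJ)/def2-SVP, in electronic energy, raises the barrier, counted from the reactant at its lowest located minimum, by 2.5 kcal/mol.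

Where does the step lead?

The path has a reaction energy of 20.2 kcal/mol in electronic energy between the minima at the two ends of the path at B3LYP-D3(BJ)/def2-SVP in the gas phase. The step has a reaction energy of 22.3 kcal/mol in electronic energy between the minima at the two ends of the path at ωB97M-V/def2-TZVP//B3LYP-D3(BJ)/def2-SVP in the gas phase.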